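`Fc1ccccc1[C:6]1=[C:7](C(F)(F)F)[CH2:8][N:4]=[N:5][CH2:2]1`

A: Read the ring as drawn. It is six-membered. C6 carries a fluorophenyl group, its neighbour C7 carries a trifluoromethyl group, and the ring double bond joins those two atoms. C8 sits next to C7 and C2 next to C6; both are methylene ends, C8 bonded to N4 and C2 bonded to N5.

B: And the step itself?

A: As drawn, it runs `Fc1ccccc1[C:6]1=[C:7](C(F)(F)F)[CH2:8][N:4]=[N:5][CH2:2]1>>Fc1ccccc1[C:6]([C:7](C(F)(F)F)=[CH2:8])=[CH2:2].[N:4]#[N:5]`.

A: As drawn, from left to right, this step is a retro-Diels-Alder loss of dinitrogen from a 3,6-dihydropyridazine to a diene.

B: Which bonds change?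

A: C8-N4 and C2-N5 break. C8-C7 and C6-C2 each rise to a double bond, C7-C6 drops to a single bond, N4-N5 rises to a triple bond, and N4 and N5 leave as dinitrogen.

B: Where do the structures come from?

A: The saddle point and the minima on both sides were optimised at B3LYP-D3(BJ)/def2-SVP, in gas phase. The levels M06-2X/6-31G(d) and PBE0-D3(BJ)/def2-SVP are single points on those geometries.

B: Then three questions are open. How high is the barrier at the geometry's own level? What do the two single-point levels give for this saddle point? How large is each shift?

A: Unless something else is named, an energy here is an electronic energy at B3LYP-D3(BJ)/def2-SVP in the gas phase, and a barrier is counted from the reactant at its lowest located minimum. The optimised saddle point comes with a barrier of 12.0 kcal/mol in electronic energy above the reactant at its lowest located minimum at B3LYP-D3(BJ)/def2-SVP in the gas phase.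

B: And the first single point?

A: That one yields a barrier of 14.5 kcal/mol in electronic energy above the reactant at its lowest located minimum at M06-2X/6-31G(d)//B3LYP-D3(BJ)/def2-SVP in the gas phase.

B: The second?

A: Here the same saddle point carries a barrier of 15.9 kcal/mol in electronic energy above the reactant at its lowest located minimum at PBE0-D3(BJ)/def2-SVP//B3LYP-D3(BJ)/def2-SVP in the gas phase.

B: Now the two sides of the step as separate molecules.

A: The calculation starts from a -28.5 kcal/mol reaction energy in electronic energy between the separate, relaxed molecules of the two sides at B3LYP-D3(BJ)/def2-SVP in the gas phase. The first single point gives a -29.6 kcal/mol reaction energy in electronic energy between the separate, relaxed molecules of the two sides at M06-2X/6-31G(d)//B3LYP-D3(BJ)/def2-SVP in the gas phase. The second gives a -20.8 kcal/mol reaction energy in electronic energy between the separate, relaxed molecules of the two sides at PBE0-D3(BJ)/def2-SVP//B3LYP-D3(BJ)/def2-SVP in the gas phase.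

B: Back to the barrier. What is the shift against the geometry's own level, taking the levels in the same order?

A: Going from B3LYP-D3(BJ)/def2-SVP to M06-2X/6-31G(d)//B3LYP-D3(BJ)/def2-SVP, in electronic energy in the gas phase, raises the barrier, counted from the reactant at its lowest located minimum, by 2.5 kcal/mol. Then the second single point: going from B3LYP-D3(BJ)/def2-SVP to PBE0-D3(BJ)/def2-SVP//B3LYP-D3(BJ)/def2-SVP, in electronic energy in the gas phase, raises the barrier, counted from the reactant at its lowest located minimum, by 3.9 kcal/mol. Outside that comparison, ωB97M-V/def2-TZVP, which benchmarks usually find more accurate, gives this step a reaction energy of -35.2 kcal/mol on the same geometries.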